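At the reactant end of the path the ring is shut, and the structure can be read atom by atom. The reaction as drawn is `C[C:7]1=[CH:2][C:5](=O)[C@@:4]1(C)c1cccnc1>>C/[C:7]([CH:2]=[C:5]=O)=[C:4](\C)c1cccnc1`. The reactant holds a four-membered ring. Going round it, the atoms are C7, C2, C5 and C4. C7 carries a methyl group and is joined by a double bond to C2, which carries one hydrogen. C5 is the carbonyl carbon of the ring. C4 carries a methyl group and a pyridine ring, and it is the stereocentre of the reactant. On the right of the arrow the ring is gone: C5 stands at the end of an open chain, with double bonds to oxygen and to C2, and C7 and C4 are joined by a double bond.

As drawn, from left to right, this step is an electrocyclic ring opening of a cyclobutenone to a vinylketene.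

Setting the two sides against each other gives the list of changes. C5-C4 breaks. C5-C2 rises to a double bond. C7-C4 rises to a double bond. C2-C7 drops to a single bond. The two methyl groups, the pyridine ring and the oxygen atom take no part in that list.

How far apart do C5 and C4 stand near the start of the stretch in which the bonds change, and what is the energy of the molecule there? Energies are given in electronic energy at B3LYP-D3(BJ)/def2-SVP in the gas phase, unless something else is named, and a barrier is counted from the minimum at the reactant end of the path. The bond orders are of Wiberg's kind, in the IAO basis. In the calculation, 5% into the stretch of the path in which the bonds change, the electronic energy at B3LYP-D3(BJ)/def2-SVP in the gas phase stands at 12.6 kcal/mol above the minimum at the reactant end of the path; C5-C4 is 1.67 Å long (bond order 0.81).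

How high is the pass that the molecule has to cross? For this step the calculation gives a 25.7 kcal/mol barrier in electronic energy above the minimum at the reactant end of the path at B3LYP-D3(BJ)/def2-SVP in the gas phase. Beside it stands a 30.0 kcal/mol barrier in electronic energy above the minimum at the reactant end of the path at ωB97M-V/def2-TZVP//B3LYP-D3(BJ)/def2-SVP in the gas phase.

Where on the path does the top of that pass lie? The transition state comes at 57% of the stretch of the path in which the bonds change. Judged by how far the bond changes have come, the transition state is late. And where does the one bond on the list that is lost reach the middle of its change? C5-C4 is half changed at 49% of the stretch of the path in which the bonds change.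

Is the climb broken by an intermediate between the two ends, or is there a single passage from the ring to the open chain? The path runs in one stage.

One more place remains, on the other side of the crest. C5 and C4 are the pair to watch again. How far apart do they stand there, and how much energy does the molecule still carry? In the computed path, 97% into the stretch of the path in which the bonds change, the electronic energy at B3LYP-D3(BJ)/def2-SVP in the gas phase stands at 18.3 kcal/mol above the minimum at the reactant end of the path; C5-C4 is 2.52 Å long (bond order 0.10). At 97% of that stretch the path is not yet at its end: the energy there lies 19.4 kcal/mol above the minimum at the product end of the path. The step comes with a reaction energy of -1.1 kcal/mol in electronic energy between the minima at the two ends of the path at B3LYP-D3(BJ)/def2-SVP in the gas phase.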